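How much of the new ring is already in place at the saddle point of the step `COC(=O)[N:9]=[N+:7]=[N-:2].C[C:5]#[C:4]C1CCCC1>>COC(=O)[n:9]1[n:7][n:2][c:4](C2CCCC2)[c:5]1C`?

The step drawn here, read from left to right, is a 1,3-dipolar cycloaddition of an azide to an alkyne. Partner A is `COC(=O)[N:9]=[N+:7]=[N-:2]`, which bears N2, N7 and N9, and partner B is `C[C:5]#[C:4]C1CCCC1`, which bears C4 and C5. N9 bears the ester group, C5 bears a methyl group, and C4 bears a cyclopentyl ring. Two bonds form, N9-C5 and N2-C4, and the product holds a ring of five atoms. Partner B has a triple bond between C5 and C4, and in the product these two atoms are neighbours in the ring.

Two things are open from the drawing alone. With a methyl group on one alkyne carbon and a cyclopentyl ring on the other, what lengths do the two new contacts have at the saddle point? And which partner passes charge to the other on the way there?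

The optimised saddle point has 2.29 Å for N9-C5 and 2.13 Å for N2-C4 at the transition state. For comparison, the ring in the product has N9-C5 measuring 1.38 Å at the product end of the path and N2-C4 measuring 1.38 Å. To put this on a scale of bonding, note that the bond orders are of Wiberg's kind, in the IAO basis and the charges are IAO charges. How far has each new bond come? N9-C5 stands at 19% of its change in bond order at the transition state, and N2-C4 stands at 25% of its change in bond order. Of the bonds present in the partners, the saddle point has a bond order of 2.45 for C5-C4 and a bond order of 2.15 for N7-N2. Along the path as a whole, the saddle point is early, and the path has a single stage.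

Now the direction of charge. The frontier orbitals of the two partners offer two pairings. The gap from the HOMO of partner A to the LUMO of partner B at B3LYP-D3(BJ)/def2-SVP, 9.4 eV, is larger than the gap from the HOMO of partner B to the LUMO of partner A at B3LYP-D3(BJ)/def2-SVP, 5.2 eV. In the calculation, partner B has given up 0.13 e of charge at the transition state, and partner A has taken up 0.13 e of charge at the transition state.

What remains is the height of the climb and the end of the step. For the energies, the setting, unless another is named: electronic energy, B3LYP-D3(BJ)/def2-SVP, the gas phase, with a barrier measured from the complex of the two partners. The barrier in electronic energy above the complex of the two partners in the gas phase, always with the saddle point and the minima on both sides as optimised at B3LYP-D3(BJ)/def2-SVP, comes to 22.4 kcal/mol at B3LYP-D3(BJ)/def2-SVP, 19.5 kcal/mol at B3LYP/6-31G(d), 26.2 kcal/mol at M06-2X/6-31G(d) and 26.4 kcal/mol at ωB97X-D/6-311+G(d,p). The step ends with a -59.0 kcal/mol reaction energy at B3LYP-D3(BJ)/def2-SVP in the gas phase, in electronic energy, between the minima at the two ends of the path.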